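`F[C:4][F:2].CC[C:6]#[C:8]c1ccc(C(C)=O)cc1`

Which bonds have to be made and which changed among C4, C6 and C8 in `F[C:4][F:2].CC[C:6]#[C:8]c1ccc(C(C)=O)cc1>>CC[C:6]1=[C:8](c2ccc(C(C)=O)cc2)[C@:4]1(F)[F:2]`, and what barrier does this step have?

As drawn, from left to right, this step is an addition of a singlet carbene to an alkyne (a cyclopropene forms).

Two bonds have to be made, C4-C6 and C4-C8, and both start from the same carbon atom. The third bond in play is C6-C8, the triple bond of the alkyne, which drops to a double bond as drawn. Nothing breaks in the drawing: every substituent stays on the atom that carried it in the reactants, and the product holds every atom of both partners.

The carbene is a single neutral carbon, C4, with two fluorine atoms, one of them F2, and no hydrogen. It has two bonds, so both new bonds have to be made by this one atom, and C4 goes from two bonds to four. The alkyne is internal, with no hydrogen on C6 or on C8. C6 carries an ethyl group, joined through its methylene carbon. C8 carries a benzene ring, and that ring holds an acetyl group, a ketone, in the para position to C8. The two ends of the triple bond therefore differ, an alkyl group at one and an aryl group at the other. No bond of the ethyl group, the benzene ring or the acetyl group changes in the drawing.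

What is new in the product is a three-membered ring of carbon atoms with a double bond in it. C4 now bears its two fluorine atoms and the two new ring bonds, while C6 and C8 share the double bond and keep the ethyl and the aryl group.

The geometries come from B3LYP-D3(BJ)/def2-SVP; the barriers, electronic energies in the gas phase, count from the complex of the two partners. Counted from the separated molecules this step's barrier at B3LYP-D3(BJ)/def2-SVP is negative, -0.9 kcal/mol: the two first bind to a complex 5.9 kcal/mol below them, and the saddle point still lies below where they started; so the barriers here count from that complex. Keep basis-set superposition in mind: with a double-zeta basis, partners that sit close use each other's basis functions, so the complex and the saddle point both come out a few kcal/mol too low relative to the separated molecules.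

+3.8 kcal/mol: by so much this step's barrier moves from B3LYP-D3(BJ)/def2-SVP, 5.0 kcal/mol, to ωB97M-V/def2-TZVP, 8.8 kcal/mol. The 111 steps of its class computed alike show +3.5 kcal/mol in the median for that change, eight of ten between +2.4 kcal/mol and +5.5 kcal/mol: this step lies inside that span. A next step of this class computed alike: its barrier at B3LYP-D3(BJ)/def2-SVP plus the class's median, give or take 2.0 kcal/mol, is what to expect at ωB97M-V/def2-TZVP: it held in eight of ten or more of these steps. For this step the sum is 8.5 kcal/mol and the barrier at ωB97M-V/def2-TZVP 8.8 kcal/mol: 0.3 kcal/mol apart, within the allowance; without the median added the miss is 3.8 kcal/mol; this step is one of the 111 steps counted.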